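The bonds to watch in `CC(C)C1(C)CC[C:4](=[O+:1][O-:3])CC1>>CC(C)C1(C)CC[C:4]2(CC1)[O:1][O:3]2` are C4-O3 and C4-O1. C4-O3 forms, and C4-O1 drops to a single bond. As drawn, nothing has to break. The left side is a six-membered carbon ring whose C4 carries O1 through a double bond, with the positive formal charge on O1 and the negative one on the end atom O3. The carbon across the ring from C4 bears a methyl group and an isopropyl group, and those two groups appear unchanged on the right. The right side holds a three-membered ring with two oxygens in it, joined in spiro fashion to the six-membered carbon ring. The step drawn here, read from left to right, is a closure of a carbonyl oxide to a dioxirane.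

A chemist reading this wants to know how high the climb to the saddle point is. Then come the harder questions. Which number deserves the name "the barrier"? How much does that number move when the same structures are handed to another method? Where does the step end up? One saddle point can carry several correct barrier numbers, so the terms have to come ahead of the value.

To pin those terms down, what follows is electronic energy at ωB97M-V/def2-TZVP on geometries from B3LYP-D3(BJ)/def2-SVP in the gas phase, with each barrier counted from the reactant at its lowest located minimum, wherever nothing else is named. On that footing, the step has a barrier that comes to 20.8 kcal/mol above the reactant at its lowest located minimum, in electronic energy at ωB97M-V/def2-TZVP//B3LYP-D3(BJ)/def2-SVP in the gas phase.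

Now leave the structures alone and change only the method that prices them. With the saddle point and the minima on both sides kept as optimised at B3LYP-D3(BJ)/def2-SVP, the barrier in electronic energy above the reactant at its lowest located minimum in the gas phase comes to 23.2 kcal/mol at B3LYP-D3(BJ)/def2-SVP, 23.1 kcal/mol at B3LYP/6-31G(d), 23.0 kcal/mol at B3LYP-D3(BJ)/def2-TZVP, 24.8 kcal/mol at PBE0-D3(BJ)/def2-SVP and 20.8 kcal/mol at ωB97M-V/def2-TZVP.

Each of these values can also be read against the level that built the structures, one comparison at a time. From B3LYP-D3(BJ)/def2-SVP to B3LYP/6-31G(d)//B3LYP-D3(BJ)/def2-SVP the barrier, counted from the reactant at its lowest located minimum, moves by 0.1 kcal/mol: the two values count as about the same; both barriers are in electronic energy in the gas phase. Next, from B3LYP-D3(BJ)/def2-SVP to B3LYP-D3(BJ)/def2-TZVP//B3LYP-D3(BJ)/def2-SVP the barrier, counted from the reactant at its lowest located minimum, moves by 0.2 kcal/mol: the two values count as about the same; both barriers are in electronic energy in the gas phase. The third comparison is the one with a visible shift: from B3LYP-D3(BJ)/def2-SVP to PBE0-D3(BJ)/def2-SVP//B3LYP-D3(BJ)/def2-SVP the barrier, counted from the reactant at its lowest located minimum, rises by 1.6 kcal/mol; both barriers are in electronic energy in the gas phase.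

That leaves the far side of the saddle point, where the closed ring sits. How does that end compare with the open starting material?

The step has a reaction energy of -16.1 kcal/mol between the minima at the two ends of the path, in electronic energy at B3LYP-D3(BJ)/def2-SVP in the gas phase.

The same step shows a reaction energy of -20.9 kcal/mol between the minima at the two ends of the path, in electronic energy at ωB97M-V/def2-TZVP//B3LYP-D3(BJ)/def2-SVP in the gas phase.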